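Problem: for `C[C:6](=[CH2:3])[CH:5]1O[C:4]1(N)[CH3:9]>>C[C:6]([CH3:3])=[CH:5]O[C:4](N)=[CH2:9]`, how high is the barrier, and how long are C3-H9, C9-H9 and C4-C5 at the transition state? The convention for the answer is this: unless something else is named, an energy here is an electronic energy at B3LYP-D3/TZVP in the gas phase, and a barrier is counted from the reactant as the data set optimised it on its own. The RGD1 data set gives the energies, at B3LYP-D3/TZVP; ours, on the set's geometries, are the bond orders and charges, at B3LYP-D3(BJ)/def2-SVP; the set assigned the saddle point to this reaction with a trained classifier, and it reports no path followed from it at a DFT level.

Solution. Read the reactant as drawn. A three-membered ring holds one oxygen and the carbons C4 and C5. C4 bears an amino group and the methyl carbon C9, to which H9 is bonded. C5 bears C6, and C6 is doubly bonded to the methylene carbon C3 and carries a further methyl group. In the product the oxygen links C4 and C5 as before, but the two carbons are not bonded to each other, and the former H9 sits on C3.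

Comparing the two drawings gives the list of changes. C3-H9 forms, C9-H9 breaks and C4-C5 breaks. C4-C9 rises to a double bond, C6-C5 rises to a double bond, and C3-C6 drops to a single bond. The atoms involved are C3, C6, C5, C4, C9 and H9, so the reacting atoms form a ring of six at the transition state, with the hydrogen held between two carbons.

Where does H9 sit between its two carbons, and how stretched is the ring bond? For the saddle point the calculation gives 1.29 Å for C3-H9 and 1.69 Å for C9-H9 and 1.69 Å for C4-C5 at the transition state.

How far has each bond changed there? For that question, charges are IAO charges and bond orders are Wiberg bond orders in the IAO basis, at B3LYP-D3(BJ)/def2-SVP on the data set's geometries. On the two bonds to hydrogen: C3-H9 stands at 64% of its change in bond order at the transition state, and C9-H9 stands at 66% of its change in bond order. On the ring bond: C4-C5 stands at 40% of its change in bond order. Set side by side, C9-H9 is further along than C4-C5 at the transition state.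

What of the three bonds between the carbons that change their order? The calculation gives a C4-C9 bond order of 1.34 at the transition state, a C6-C5 bond order of 1.33 and a C3-C6 bond order of 1.31. On the position as a whole, the saddle point is central.

How high is the barrier of this step? The calculation gives a barrier of 63.7 kcal/mol in electronic energy at B3LYP-D3/TZVP in the gas phase (above the reactant as the data set optimised it on its own).

How do the two sides compare in energy? The calculation gives a -7.0 kcal/mol reaction energy in electronic energy at B3LYP-D3/TZVP in the gas phase (between the molecules of the two sides, each as the data set optimised it on its own). For the way back it gives a 70.7 kcal/mol reverse barrier in electronic energy at B3LYP-D3/TZVP in the gas phase (above the product as the data set optimised it on its own).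

Answer: a barrier of 63.7 kcal/mol in electronic energy at B3LYP-D3/TZVP in the gas phase (above the reactant as the data set optimised it on its own); C3-H9 at 1.29 Å and C9-H9 at 1.69 Å and C4-C5 at 1.69 Å at the transition state.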